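`COc1ccc([CH:7]=[N+:8]=[N-:9])cc1.C[C:4]#[CH:6]>>COc1ccc([C@H:7]2[N:8]=[N:9][C:4](C)=[CH:6]2)cc1`

`COc1ccc([CH:7]=[N+:8]=[N-:9])cc1.Br[C:4]#[CH:6]>>COc1ccc([C@@H:7]2[N:8]=[N:9][C:4](Br)=[CH:6]2)cc1`

Each of the two reactions drawn here, read from left to right, is a 1,3-dipolar cycloaddition of a diazo compound to an alkyne.

The single change between the two structures is the group on C4 of the alkyne: a methyl group in the methyl member, a bromine atom in the bromo member. Both members share the same diazo compound, a para-methoxyphenyl diazomethane: C7 bears one hydrogen and the aryl ring, and the chain C7, N8, N9 carries a formal positive charge on N8 and a formal negative charge on N9. The alkyne partner is propyne in the methyl member and bromoethyne in the bromo member; its triple bond joins C4 to C6, and C6 bears one hydrogen. In both members two bonds form, C7-C6 and N9-C4. Nothing breaks outright: C7-N8 drops to a single bond, and C6-C4 drops to a double bond. The varied group stands directly on C4, an atom that gains a bond. Each product is a five-membered ring of C7, N8, N9, C4 and C6, with a double bond between N8 and N9 and another between C4 and C6. C7 is now a saturated ring carbon that keeps its hydrogen and its aryl ring, and C4 keeps the methyl group or the bromine atom.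

No lower barrier is named where the two lie within 1.0 kcal/mol; the barriers are given in electronic energy, all of them at B3LYP-D3(BJ)/def2-SVP; one set of geometries, from the gas phase, serves both media; the zero of both barriers is the separated molecules. The methyl member's barrier stands at 13.5 kcal/mol and the bromo member's at 11.5 kcal/mol in the gas phase: the two lie 2.0 kcal/mol apart, and the bromo member has the lower barrier. The barriers in a conductor-like polarizable continuum model of toluene are 14.5 kcal/mol for the methyl member and 11.9 kcal/mol for the bromo member: the two lie 2.6 kcal/mol apart, and the bromo member has the lower barrier. Going from the gas phase to the conductor-like model of toluene, the barrier of the methyl member moves by +1.0 kcal/mol, that of the bromo member by +0.4 kcal/mol; the gap between the two, counted as the bromo member's barrier less the methyl member's, changes from -2.0 kcal/mol to -2.6 kcal/mol, by 0.6 kcal/mol. Among 406 counted pairs that 379 reactions of the class form, a single barrier moves by a median of 0.9 kcal/mol, the gap of a pair by a median of 0.3 kcal/mol, signs left aside; eight of ten gaps stay within 0.7 kcal/mol; where the gap is called in the gas phase, in 281 pairs, the order holds in the conductor-like model of toluene in 261, turns in none and is too close to call in 20; this pair is among those counted. With a further pair of the class in view, what the gap is in the gas phase serves as the estimate in the conductor-like model of toluene, and eight of ten stay within 0.7 kcal/mol of that; a single barrier is another matter: its median move, 0.9 kcal/mol, is at least twice the gap's, 0.3 kcal/mol; how true the continuum model is lies outside these numbers. This pair's gap moves by 0.6 kcal/mol, within the allowance of 0.7 kcal/mol; the order of the two holds, with the bromo member the lower in the gas phase as in the conductor-like model of toluene.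

How often such an estimate holds was counted on some computed cases of the class; for further cases it may hold less often.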